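`[CH:4]#[CH:5].c1cncc([S:6][OH:7])c1>>c1cncc([S@:6]([CH:5]=[CH2:4])=[O:7])c1`

`[CH:4]#[CH:5].C1CC1[S:6][OH:7]>>C1CC1[S@@:6]([CH:5]=[CH2:4])=[O:7]`

One class holds both reactions shown: taken from left to right as drawn, either one is a syn addition of a sulfenic acid to an alkyne over five centres, giving the vinyl sulfoxide.

Both reactions begin with the same alkyne, whose carbons are C4 and C5, and both end in a single molecule. The partner of the alkyne on the left-hand side is in each case a sulfenic acid, with O7 bound to S6 and H7 bound to O7. On the right-hand side stands the vinyl sulfoxide, in which S6 carries the vinyl group through C5 and the former H7 is bound to C4. The bond changes are common to the two members. C5-S6 and C4-H7 are new bonds, and O7-H7 is lost. C4-C5 is drawn triple on the left and double on the right, and the sulfur-oxygen bond is drawn single on the left and double on the right. The one group that differs stands on S6. In the 3-pyridyl member it is a six-membered ring holding one nitrogen, bound to S6 through a ring carbon separated from that nitrogen by one further carbon. In the cyclopropyl member it is a three-membered carbon ring, bound to S6 through one of its carbons. On both sides of each reaction, the group sits directly on S6, an atom whose bonds change.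

At neither level is a structure relaxed again: reactants and products stand as optimised at B3LYP-D3(BJ)/def2-SVP; both reaction energies are defined alike: the difference between the separate, relaxed molecules of the two sides, with the left-hand side subtracted; lower means more negative or less positive, and a lower member is named only where the two differ by more than 1.0 kcal/mol; gas phase and electronic energy are common to the four reaction energies.

At B3LYP-D3(BJ)/def2-SVP the reaction energy of the 3-pyridyl member is -25.9 kcal/mol and that of the cyclopropyl member -29.4 kcal/mol; the difference comes to 3.5 kcal/mol, and the lower value belongs to the cyclopropyl member.

The 3-pyridyl member has a reaction energy of -32.6 kcal/mol at B3LYP-D3(BJ)/def2-TZVP, the cyclopropyl member one of -34.1 kcal/mol; the cyclopropyl member's reaction energy is the lower of the two, by 1.5 kcal/mol.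

The difference, the cyclopropyl member's reaction energy less the 3-pyridyl member's, is what a formal exchange would cost or give: the cyclopropyl member's reaction forwards together with the 3-pyridyl member's backwards.

Between B3LYP-D3(BJ)/def2-SVP and B3LYP-D3(BJ)/def2-TZVP the shifts in reaction energy are -6.7 kcal/mol for the 3-pyridyl member, -4.7 kcal/mol for the cyclopropyl member; that takes the difference from -3.5 kcal/mol to -1.5 kcal/mol: a change of 2.0 kcal/mol.

For 279 counted pairs from 200 reactions of the class, the median shift of a reaction energy is 5.9 kcal/mol in size, the median change of a difference 0.5 kcal/mol; eight in ten differences change by 1.2 kcal/mol or less; a lower member is named at B3LYP-D3(BJ)/def2-SVP in 191 pairs; at B3LYP-D3(BJ)/def2-TZVP that member stays lower in 155, gives way in none, and the call is too close in 36; the pairs counted for the class include this pair.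

If a pair is a new one of this class, the difference at B3LYP-D3(BJ)/def2-SVP serves as the estimate at B3LYP-D3(BJ)/def2-TZVP, to within 1.2 kcal/mol eight times out of ten; the ranking is kept in 155 of 191 ranked pairs; for a single reaction energy the median shift is 5.9 kcal/mol: at least twice a difference's 0.5 kcal/mol; the 1.2 kcal/mol reflects how the differences scatter, not how accurate either level is.

Held against that rule, this pair's difference changes by 2.0 kcal/mol, outside the rule's 1.2 kcal/mol; at B3LYP-D3(BJ)/def2-SVP as at B3LYP-D3(BJ)/def2-TZVP, the lower reaction energy belongs to the cyclopropyl member.

How often such an estimate holds was counted on some computed cases of the class; for further cases it may hold less often.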